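`COc1ccc(-c2cn[c:6]3c(c2)ns[c:3]3[NH:1][C:4]([C:2](C)(C)C)=[O:7])cc1OC`

A: The part that moves is C4-N1, the bond between the carbonyl carbon and the amide nitrogen, in this molecule: `COc1ccc(-c2cn[c:6]3c(c2)ns[c:3]3[NH:1][C:4]([C:2](C)(C)C)=[O:7])cc1OC`

B: Reading outward, N1 carries H1 and joins C3 of the sulfur-containing ring, while C4 holds O7 and joins C2 of the tert-butyl group. The fused ring system bears a benzene ring with its two methoxy groups at the far end.

A: No bond forms or breaks: this is a rotation about the bond from carbon to nitrogen in an N-aryl amide.

B: What sits beside O7 along the way?

A: The side of O7 is held by C3 before the turn and by H1 after the turn.

B: Where do the values come from?

A: Behind both geometries and energies stands a neural network potential named OrbMol v2.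

B: The forecaster saw the kind of step, the drawing and a short note on the start, and no number. Before the turn it pictured a deep minimum, with the ring lying almost in the amide plane and O7 in a favourable contact with the ring sulfur beside C3. After the turn it pictured H1 facing O7, with the ring pushed against the tert-butyl group and forced out of plane, and it placed that form clearly higher, by more than a small acyl group would cost. For the barrier it began from the cost of breaking the partial double bond in an ordinary gas-phase secondary amide. It then took some off, reasoning that the electron-poor ring could accept electrons freed on nitrogen at the transition state and that the tert-butyl group already strained the form before the turn. The lost sulfur contact pushed the other way, and it settled somewhat below the ordinary amide figure. At the saddle point it pictured C4-N1 stretching toward a single bond.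

A: The scale is gas-phase electronic energy, from the first minimum. The path crosses a saddle point 19.1 kcal/mol above the start.

B: The barrier is that of one initial conformer.

A: The step ends 12.2 kcal/mol above its start, which leaves a barrier of 6.9 kcal/mol for the way back.

B: What happens along the axis?

A: At the saddle point C4-N1 comes to 1.47 Å; it is 1.37 Å before the turn and 1.40 Å after the turn. At the saddle point the sum of the three bond angles at N1 comes to about 340°; it is 360° before the turn and 353° after the turn. Before the turn the torsion O7-C4-N1-H1 is about 180°, at the saddle point 68°, after the turn about 0°. The dihedral angle O7-C4-N1-C3 goes from about 0° through -65° in the transition structure to about -150°. At the transition state C3 and H1 straddle the carbonyl plane and lean toward O7.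

B: Do the neighbouring bonds take part?

A: C3-N1 turns as well on the way, and the twist about C3-N1 (zero when flat) goes from about 0° before the turn to about 30° at the transition state and to about 50° after the turn. The group joined through C4-C2 turns as well, while before the turn C4-C2 is 1.53 Å, at the transition state 1.52 Å, after the turn 1.53 Å.

B: What target stands behind these values?

A: OrbMol v2 imitates ωB97M-V in def2-TZVPD.

B: How did the forecast fare?

A: On the barrier the forecaster said 16.0 kcal/mol, which is 3.1 kcal/mol too low. The guess for end minus start, 6.5 kcal/mol, lay 5.7 kcal/mol too low. The guess of 1.44 Å for the axis at the transition state ended up 0.03 Å too short.

B: What remains open?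

A: Just one of the two paths over the top was calculated.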